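Start with the groups at the reacting atoms. In `CC(C)(C)[C:4]#[N+:2][N-:1]C` a tert-butyl group sits on C4 and a methyl group sits on N1, while N2, between the two, carries no substituent. In `Cl[C:9]#[CH:6]` a chlorine sits on C9 and a hydrogen on C6. The whole step as drawn: `CC(C)(C)[C:4]#[N+:2][N-:1]C.Cl[C:9]#[CH:6]>>CC(C)(C)[c:4]1[n:2][n:1](C)[cH:6][c:9]1Cl`. As drawn, from left to right, this step is a 1,3-dipolar cycloaddition of a nitrile imine to an alkyne.

The nitrile imine is an open chain of three reacting atoms: C4, N2 and N1. C4-N2 is drawn as a triple bond and N2-N1 as a single bond. N2 carries the formal plus charge and N1 the formal minus charge. C4 bears no hydrogen; its one substituent is the tert-butyl group. The alkyne is a two-carbon unit, and C9-C6 is its triple bond, with the chlorine at one end and the hydrogen at the other. Neither molecule has a ring as drawn.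

The labels say how the ends pair up. C4-C9 forms, joining the carbon with the tert-butyl group to the carbon with the chlorine. N1-C6 forms, joining the nitrogen with the methyl group to the carbon with the hydrogen. Two bonds form, none breaks, and no atom leaves either molecule. C4-N2 and C9-C6 are triple bonds on the left of the drawing and ring bonds on the right. The product `Cn1cc(Cl)c(C(C)(C)C)n1` has a new five-membered ring of two nitrogens and three carbons, and its drawing carries no formal charges. Gas phase, electronic energies, barriers from the separated molecules; the geometries come from B3LYP-D3(BJ)/def2-SVP. At B3LYP-D3(BJ)/def2-SVP this step's barrier is 2.6 kcal/mol, at ωB97M-V/def2-TZVP 6.6 kcal/mol: a move by +4.0 kcal/mol. For that change the class's median is +3.5 kcal/mol over 103 steps computed alike; eight of ten lie between +2.6 kcal/mol and +4.8 kcal/mol; this step lies inside that span. In eight of ten or more of these steps the class's median, added to the barrier at B3LYP-D3(BJ)/def2-SVP, gave the barrier at ωB97M-V/def2-TZVP to within 1.3 kcal/mol: on a next step of the class computed alike allow for that much. On this step itself 2.6 kcal/mol with the median added gives 6.1 kcal/mol, 0.5 kcal/mol from the 6.6 kcal/mol at ωB97M-V/def2-TZVP: within that allowance; with nothing added the two barriers lie 4.0 kcal/mol apart; this step is one of the 103 steps counted.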